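Which groups sit on the reacting atoms of `Cl[C:9]#[N+:5][O-:2].COC[C:8](C(F)F)=[O:1]>>COC[C@@:8]1(C(F)F)[O:2][N:5]=[C:9](Cl)[O:1]1`?

As drawn, from left to right, this step is a 1,3-dipolar cycloaddition of a nitrile oxide to a carbonyl group.

What does each molecule bring? In the nitrile oxide `[O-:2][N+:5]#[C:9]Cl`, C9 bears a chlorine and is triple-bonded to N5, and N5 holds O2. N5 carries a formal positive charge and O2 a formal negative charge. In the ketone `COC[C:8](=[O:1])C(F)F`, the carbonyl carbon C8 is double-bonded to O1 and bears a methoxymethyl group and a difluoromethyl group. The carbon joined to C8 carries the ether oxygen in the one group and two fluorines in the other.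

Which bonds change? Two bonds form, C9-O1 and O2-C8, each joining an end of the nitrile oxide to an end of the carbonyl group. C9-N5, a triple bond in the nitrile oxide, is a double bond in the product, and O1-C8 drops to a single bond.

What does the product hold? In `COC[C@@:8]1(C(F)F)[O:2][N:5]=[C:9](Cl)[O:1]1`, the five-membered ring runs C8, O2, N5, C9, O1, and the formal charges on N5 and O2 are gone. C8 bears four different groups and is drawn as a stereocentre.

Nothing was optimised in a solvent model: the gas-phase geometries are kept, and the energy in such a model is computed on them as they are; barriers are told in electronic energy, at B3LYP-D3(BJ)/def2-SVP; barriers are heights above the separated molecules.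

The barrier of this step is 4.1 kcal/mol in the gas phase, 5.8 kcal/mol in a conductor-like polarizable continuum model of toluene: a change of +1.7 kcal/mol.

With 72 steps of this class counted, the median shift of the barrier is +1.5 kcal/mol; eight of ten lie between +1.2 kcal/mol and +1.9 kcal/mol; this step is one of the counted; it lies within that span.

As for a further step of this class, add 1.5 kcal/mol to its barrier in the gas phase to estimate the one in the conductor-like model of toluene; the margin on that is 0.4 kcal/mol (so far does the span reach from its median); such a margin leaves the continuum model's own error aside.

For the step at hand, 4.1 kcal/mol plus 1.5 kcal/mol gives 5.6 kcal/mol; the calculation in the conductor-like model of toluene gives 5.8 kcal/mol, so that 0.2 kcal/mol lies between the two, inside the margin; had nothing been added, 1.7 kcal/mol would lie between the two.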